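Look at the bonds in `C[C:5](=[CH2:1])[CH2:9][O:7][C:6](C)=[S:2]>>C[C:5]([CH2:1][S:2][C:6](C)=[O:7])=[CH2:9]`: S2-C1 forms and O7-C9 breaks. As drawn, from left to right, this step is a [3,3] rearrangement of an O-allylic thiono compound to the S-allylic thiolo compound, drawn as one step. On the left stands an ester-like molecule with sulfur in place of the carbonyl oxygen: C6 carries a methyl group, a double bond to S2 and a single bond to O7, and O7 is tied to the methylene carbon C9. C9 is joined to C5, which carries a methyl group of its own and a double bond to the methylene end C1. On the right stands a thioester: the new S2-C1 bond ties sulfur to that former alkene end, and O7, cut loose from C9, is now the carbonyl oxygen on C6. On that side C6-O7 rises to a double bond and S2-C6 drops to a single bond. Along the carbon chain, C5-C1 drops to a single bond and C9-C5 rises to a double bond, and C9 is the methylene end of the alkene on the right. A reaction energy is the difference between the reactant and the product, each at its lowest located minimum; only the level of the energy changes: the geometries are those of B3LYP-D3(BJ)/def2-SVP; the energies are electronic, in the gas phase. This step's reaction energy is -11.6 kcal/mol at M06-2X/def2-TZVP and -12.9 kcal/mol at ωB97M-V/def2-TZVP; the shift is -1.3 kcal/mol. Among the 344 steps counted for this class, the median shift is -1.4 kcal/mol, with eight of ten between -1.8 kcal/mol and -1.1 kcal/mol; among those counted, this step lies inside that span. For a further step of this class, its reaction energy at M06-2X/def2-TZVP less 1.4 kcal/mol stands for the one at ωB97M-V/def2-TZVP, usually to within 0.4 kcal/mol, as far as that span reaches from the median; it is the shift's spread that the margin measures: how near either level comes to the true value is another matter. Applied to this step, the rule turns -11.6 kcal/mol into -13.0 kcal/mol (less 1.4 kcal/mol); the calculation at ωB97M-V/def2-TZVP has -12.9 kcal/mol; the difference, 0.1 kcal/mol, is inside the margin.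

How often such an estimate holds was counted on some computed cases of the class; for further cases it may hold less often.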